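`C[C:3]#[N+:8][O-:6].O=C/[CH:5]=[CH:1]/C(F)(F)F>>C[C:3]1=[N:8][O:6][C@H:5](C=O)[C@H:1]1C(F)(F)F`

`C[C:3]#[N+:8][O-:6].CO/[CH:1]=[CH:5]/C=O>>CO[C@H:1]1[C:3](C)=[N:8][O:6][C@@H:5]1C=O`

The two reactions drawn here belong to one class: read from left to right, each is a 1,3-dipolar cycloaddition of a nitrile oxide to an alkene.

In both reactions the same nitrile oxide adds across a carbon-carbon double bond that carries a formyl group. The nitrile oxide is the chain C3, N8, O6, with a methyl group on C3, a triple bond C3-N8, a formal positive charge on N8 and a formal negative charge on O6. The alkene in each member is an aldehyde: its formyl group stands on C5, and C5 is double-bonded to C1, with the formyl group and the group on C1 on opposite sides of that double bond. Two new bonds form, C3-C1 and O6-C5, and no bond breaks as drawn. C1-C5 drops to a single bond, the triple bond C3-N8 becomes a double bond, and the formal charges are gone. The one group changed sits on C1: the trifluoromethyl member has a trifluoromethyl group there, joined through its carbon, and the methoxy member has a methoxy group, joined through its oxygen. C1 gains the new bond to C3, which places the changed group directly on a reacting atom. Each product is an isoxazoline, a five-membered ring running C3, N8, O6, C5, C1. It keeps the methyl group on C3, the formyl group on C5 and the changed group on C1, and C1 and C5 are stereocentres.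

Either member's barrier starts from the separated molecules; the barriers are given in electronic energy, all of them at B3LYP-D3(BJ)/def2-SVP; the energies in both media rest on the geometries optimised in the gas phase; no lower barrier is named where the two lie within 1.0 kcal/mol. For the trifluoromethyl member the barrier in the gas phase is 3.0 kcal/mol, for the methoxy member it is 12.1 kcal/mol: the trifluoromethyl member has the lower barrier, by 9.1 kcal/mol. The barriers in a conductor-like polarizable continuum model of acetonitrile are 6.2 kcal/mol for the trifluoromethyl member and 15.8 kcal/mol for the methoxy member: the two lie 9.6 kcal/mol apart, and the trifluoromethyl member has the lower barrier. Between the gas phase and the conductor-like model of acetonitrile the two barriers move by +3.2 kcal/mol (the trifluoromethyl member) and +3.7 kcal/mol (the methoxy member); taken as the methoxy member's barrier less the trifluoromethyl member's, the gap is +9.1 kcal/mol in the gas phase and +9.6 kcal/mol in the conductor-like model of acetonitrile, a move of 0.5 kcal/mol. Among 781 counted pairs that 884 reactions of the class form, the same change of medium moves a barrier by 1.6 kcal/mol in the median and a pair's gap by 0.3 kcal/mol, sizes without sign; eight of ten gaps move by 0.7 kcal/mol or less; where the gap is called in the gas phase, in 445 pairs, the order holds in the conductor-like model of acetonitrile in 388, turns in 1 and is too close to call in 56; this pair is among those counted. As for a further pair of this class, the gap in the conductor-like model of acetonitrile is estimated as the gap in the gas phase, plus or minus 0.7 kcal/mol in eight cases of ten; a barrier by itself moves by 1.6 kcal/mol in the median, at least twice as far as a gap (0.3 kcal/mol); how true the continuum model is lies outside these numbers. Here the gap moves by 0.5 kcal/mol, which is within the allowance of 0.7 kcal/mol; the pair's order holds: the trifluoromethyl member has the lower barrier in the gas phase and in the conductor-like model of acetonitrile.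

How often such an estimate holds was counted on some computed cases of the class; for further cases it may hold less often.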